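`[H]/[C-:5]=[N+:6](\N)C=O.[CH4:8]`

Two bonds have to be made, C5-H8 and C5-C8, and one has to be broken, C8-H8. All three meet at the same few atoms. The one partner is `[H]/[C-:5]=[N+:6](\N)C=O`, the other is methane, written `[CH4:8]`, and the product is `N[N:6](C=O)[CH2:5][CH3:8]`.

What do the drawn structures say about C5? In the reactant it carries a formal negative charge and one hydrogen, and it is drawn with a double bond to N6, which carries the formal positive charge, an amino group and a formyl group. In the product C5 is a saturated carbon with the former H8 and the methyl carbon C8 attached to it, and N6 is neutral. The bond C5-N6 drops to a single bond. The carbon C5 thus takes up both ends of one bond of methane.

What ring do the reacting atoms make at the transition state? C5, H8 and C8 form a ring of three atoms, and N6 lies outside that ring, at the far end of a bond that changes as well.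

Three things remain open. Where do the atoms stand at the start of the stretch in which the bonds change, and what has been paid in energy there? Where on that stretch does the transition state lie, and how high is it? And do the three bonds of the ring change in one go or in separate phases?

Two conventions are needed for the answers. For the energies, unless something else is named, an energy here is an electronic energy at B3LYP-D3(BJ)/def2-SVP in the gas phase, and a barrier is counted from the complex of the two partners. For the bonds, by bond order is meant the Wiberg bond order in the IAO basis, by charge the IAO charge.

The place to look at the reactant end is the hydrogen H8, which is bound to C8 and faces C5. The calculation finds that 3% into the stretch of the path in which the bonds change, the electronic energy at B3LYP-D3(BJ)/def2-SVP in the gas phase stands at 3.5 kcal/mol above the complex of the two partners; C5-H8 is 1.99 Å long (bond order 0.06), C5-C8 is 2.75 Å long (0.06), C8-H8 is 1.10 Å long (0.91).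

Next comes the question of phases. According to the computed bond orders, along the path the bonds change in one stage. Each bond has its own midpoint on the stretch: C8-H8 reaches half of its change at 63% of the stretch of the path in which the bonds change, and C5-H8 reaches half of its change at 64% of that stretch. For the carbon-carbon contact, C5-C8 reaches half of its change at 67% of that stretch.

Where is the top of the path? In the calculation the transition state lies at 69% of that stretch. As to its character, judged by how far the bond changes have come, the transition state is central.

How high is that top? The path's own energy profile has a barrier of 18.9 kcal/mol in electronic energy above the complex of the two partners at B3LYP-D3(BJ)/def2-SVP in the gas phase. A single-point energy on the same geometries yields a barrier of 24.1 kcal/mol in electronic energy above the complex of the two partners at ωB97M-V/def2-TZVP//B3LYP-D3(BJ)/def2-SVP in the gas phase.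

What is left to look at lies just beyond the top, on the product side. There the interest is again in H8, which stands between its two carbons, and in the distance from C5 to C8 across the ring. At that place, 75% into the stretch of the path in which the bonds change, the electronic energy at B3LYP-D3(BJ)/def2-SVP in the gas phase stands at 17.4 kcal/mol above the complex of the two partners; C5-H8 is 1.17 Å long (bond order 0.71), C5-C8 is 2.16 Å long (0.67), C8-H8 is 1.49 Å long (0.23).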